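`C[S@:4](=O)[O:3][CH2:6][C:9]#[C:1]c1cccc(C#N)c1`

Which bonds have to be made and broken among the atoms C1, S4, C6 and O3? Read the drawing from left to right: `C[S@:4](=O)[O:3][CH2:6][C:9]#[C:1]c1cccc(C#N)c1>>C[S@:4](=O)(=[O:3])[C:1](c1cccc(C#N)c1)=[C:9]=[CH2:6]`. As drawn, from left to right, this step is a [2,3] rearrangement of a propargyl sulfinate to an allenyl sulfone. You have it now: C1-S4 forms and C6-O3 breaks. What does the reactant look like at those atoms? There S4 holds a methyl group, a doubly bonded oxygen and O3, and O3 is singly bonded to the methylene carbon C6. C6 is joined to C9, and C9 is triple-bonded to C1. What sits on C1? A phenyl ring, with a cyano group meta to the point of attachment. And the bonds that have to change their order? O3-S4 rises to a double bond, C9-C6 rises to a double bond, and C1-C9 drops from triple to double. What do you get on the right? C9 is the middle carbon of an allene, with the methylene C6 at one end and C1 at the other. C1 bears the aryl ring and S4, and S4 bears two doubly bonded oxygens and the methyl group. Count the reacting atoms at the saddle point: C1, C9, C6, O3 and S4 make a ring of five atoms. No structure was relaxed in a solvent model: each such model acts on the gas-phase geometries as they are; the barriers told here are electronic energies, all at B3LYP-D3(BJ)/def2-SVP; as its zero a barrier has the reactant at its lowest located minimum. This step's barrier stands at 33.3 kcal/mol in the gas phase and at 31.8 kcal/mol in a conductor-like polarizable continuum model of toluene, a shift of -1.5 kcal/mol with the change of medium. Taking the 79 counted steps of the class together, the shifts centre on a median of -1.0 kcal/mol, with eight of ten inside -1.6 kcal/mol to -0.7 kcal/mol; this step, itself counted, lies within that span. When a further step of the class is taken up, the barrier in the conductor-like model of toluene is estimated as the one in the gas phase less 1.0 kcal/mol; the margin on that is 0.6 kcal/mol (so far does the span reach from its median); no error of a continuum model is in that margin, only the spread of the shift; more than half of the median shift is margin here (0.6 kcal/mol of 1.0 kcal/mol): the direction carries to a further step, the size much less so. For the step at hand, 33.3 kcal/mol less 1.0 kcal/mol gives 32.3 kcal/mol, while the conductor-like model of toluene gives 31.8 kcal/mol, so that 0.5 kcal/mol lies between the two, inside the margin; had nothing been taken off, 1.5 kcal/mol would lie between the two. A basis as small as def2-SVP describes oxidised sulfur poorly. B3LYP-D3(BJ)/def2-SVP puts this step's gas-phase barrier too high: on the same geometries ωB97M-V/def2-TZVP gives 27.7 kcal/mol.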